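How do these two molecules join, and which bonds change on the way: `c1ccc([N-:3][N+:5]#[CH:7])cc1.S=[C:4]=[N:6]c1ccccc1>>S=[c:4]1[n:3](-c2ccccc2)[n:5][cH:7][n:6]1-c1ccccc1`?

Let us start with the frontier orbitals, and name the molecules for that. Partner A is `[CH:7]#[N+:5][N-:3]c1ccccc1`, which bears N3, N5 and C7, and partner B is `S=[C:4]=[N:6]c1ccccc1`, which bears C4 and N6. Partner A has the HOMO of partner A at -5.9 eV at B3LYP-D3(BJ)/def2-SVP and the LUMO of partner A at -1.5 eV at B3LYP-D3(BJ)/def2-SVP. Partner B has the HOMO of partner B at -6.4 eV at B3LYP-D3(BJ)/def2-SVP and the LUMO of partner B at -1.4 eV at B3LYP-D3(BJ)/def2-SVP. Which pairing of a filled orbital with an empty one has the narrower spacing? The gap from the HOMO of partner A to the LUMO of partner B at B3LYP-D3(BJ)/def2-SVP, 4.5 eV, is smaller than the gap from the HOMO of partner B to the LUMO of partner A at B3LYP-D3(BJ)/def2-SVP, 4.9 eV.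

Now read the drawing. In partner A, N3 carries a phenyl group and the negative formal charge, N5 carries the positive formal charge, and C7 is the end carbon with its hydrogen, triple-bonded to N5. In partner B, C4 carries the sulfur by a double bond and is double-bonded to N6, which carries the other phenyl group. Two bonds form, C7-N6 and N3-C4, and they close a five-membered ring that holds N3, N5, C7, N6 and C4. The step drawn here, read from left to right, is a 1,3-dipolar cycloaddition of a nitrile imine to an isothiocyanate. This way round at the carbon-nitrogen double bond is one of several ways in which these two partners could add: at either double bond of the isothiocyanate group, and either way round at each; calculation alone does not settle which way such partners take in an experiment.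

What does the saddle point look like? Its new bonds stand at 2.21 Å for C7-N6 and 2.26 Å for N3-C4 at the transition state. The ring then closes with a C7-N6 distance of 1.38 Å at the product end of the path and an N3-C4 distance of 1.39 Å.

How far has each new bond come in electronic terms? Here the bond orders are of Wiberg's kind, in the IAO basis and the charges are IAO charges, at B3LYP-D3(BJ)/def2-SVP. The saddle point carries a C7-N6 bond order of 0.24 at the transition state and an N3-C4 bond order of 0.23. C7-N6 stands at 21% of its change in bond order, and N3-C4 stands at 20% of its change in bond order. Do the two new bonds keep pace? At the transition state, C7-N6 and N3-C4 are about equally far along, and the calculation assigns a synchronicity of 0.98 at the transition state. Where on the path does this point lie? This is an early transition state, and along the path the bonds change in one stage.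

Which partner gives electrons on the way there? Partner A has given up 0.11 e of charge at the transition state, and partner B has taken up 0.11 e of charge at the transition state.

Now, how high is the climb? For everything that follows, energies are given in electronic energy at ωB97M-V/def2-TZVP//B3LYP-D3(BJ)/def2-SVP in the gas phase, unless something else is named, and a barrier is counted from the complex of the two partners. The calculation arrives at a 23.2 kcal/mol barrier at ωB97M-V/def2-TZVP//B3LYP-D3(BJ)/def2-SVP in the gas phase, in electronic energy, above the complex of the two partners. What does it cost to bend each partner into shape? The electronic distortion energy of partner A at B3LYP-D3(BJ)/def2-SVP in the gas phase, 14.5 kcal/mol, is larger than that of partner B, 11.8 kcal/mol. How does that cost stand against the attraction between the partners? The 14.5 kcal/mol of electronic energy to distort partner A, the 11.8 kcal/mol of electronic energy to distort partner B and the electronic interaction energy of -14.7 kcal/mol between them add up to the barrier of 11.6 kcal/mol in electronic energy above the separated molecules at B3LYP-D3(BJ)/def2-SVP in the gas phase.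

Where does the step end? Past the saddle point comes a reaction energy of -68.8 kcal/mol at ωB97M-V/def2-TZVP//B3LYP-D3(BJ)/def2-SVP in the gas phase, in electronic energy, between the minima at the two ends of the path.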